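I start with what is drawn. The reactant is `N[CH:6]1[CH2:9][O:8][CH:5]1O`. It is a ring of four atoms: C5, C6, C9 and O8. C5 carries a hydroxyl group and sits next to the ring oxygen. C6 carries an amino group. C9 is a plain methylene, joined to O8 and to C6.

Now the products: `O[CH:5]=[O:8]` and `N[CH:6]=[CH2:9]`. I read off what has to happen. C5-C6 breaks. C9-O8 breaks. C5-O8 rises to a double bond, and C6-C9 rises to a double bond. The ring splits across into two pieces, one keeping both oxygens, one keeping the nitrogen.

What would one expect from the structures alone? A forecaster who saw no number worked it through. The forecaster reasoned that an even cleavage of both ring bonds would be disfavoured. It reasoned that the amino group on C6 could steady whatever character develops there, and that the two oxygens on C5 could take up the counterpart. To the forecaster this should make C5-C6 the weak link, the bond that would stretch ahead of the other. The forecaster thought that C9-O8 would get no such help and would let go afterwards, so that the path would show two stages around one saddle point. The forecaster argued that a reaction expected to release energy would put the saddle point in the middle of the path. On the height, the forecaster reasoned that the substituents should ease the climb, but that cutting a carbon-carbon bond should still cost a good deal.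

Now I walk the path. I need my conventions fixed. For energies: unless something else is named, an energy here is an electronic energy at B3LYP-D3(BJ)/def2-SVP in the gas phase, and a barrier is counted from the minimum at the reactant end of the path. For the bonds: by bond order is meant the Wiberg bond order in the IAO basis.

I begin at the reactant end and look at the two ring bonds that have to go. 5% into the stretch of the path in which the bonds change, the electronic energy at B3LYP-D3(BJ)/def2-SVP in the gas phase stands at 16.8 kcal/mol above the minimum at the reactant end of the path; C5-C6 is 1.60 Å long (bond order 0.89), C9-O8 is 1.69 Å long (0.86).

I note those values and move on. Next question: how high is the top? At the geometry's own level the calculation gives a 52.1 kcal/mol barrier in electronic energy above the minimum at the reactant end of the path at B3LYP-D3(BJ)/def2-SVP in the gas phase. A second energy on the same geometry yields a 53.8 kcal/mol barrier in electronic energy above the minimum at the reactant end of the path at ωB97M-V/def2-TZVP//B3LYP-D3(BJ)/def2-SVP in the gas phase. On the height, then: the blind forecast of 37.0 kcal/mol for the barrier in electronic energy above the minimum at the reactant end of the path at B3LYP-D3(BJ)/def2-SVP in the gas phase came out 15.1 kcal/mol too low.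

Where on the path does that top lie? The transition state comes at 54% of the stretch of the path in which the bonds change. The blind forecast that the transition state would be central holds: judged by how far the bond changes have come, the transition state is central.

Now I want each breaking bond's midpoint. For the carbon-carbon bond, C5-C6 is half changed at 55% of the stretch of the path in which the bonds change. For the carbon-oxygen bond, C9-O8 is half changed at 47% of that stretch. As for the sequence, the blind forecast that C5-C6 would change before C9-O8 along the path has the numbers leaning against it: they put C9-O8 ahead, though not by enough on every measure for a firm call.

The number of stages is a separate matter, and here the forecast that the path would run in two stages does not hold: along the path the bonds change in one stage.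

I finish at the product end. What to look at there is the separation of the two fragments across the old ring. 97% into the stretch of the path in which the bonds change, the electronic energy at B3LYP-D3(BJ)/def2-SVP in the gas phase stands at 17.8 kcal/mol above the minimum at the reactant end of the path; C5-C6 is 2.23 Å long (bond order 0.07), C9-O8 is 2.31 Å long (0.04).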